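We begin at the single bond between two aromatic rings, the one place in each drawing where anything turns, while every other bond simply rides along. A neural network potential named OrbMol v2 yielded energies and structures.

We draw first `Cn1nc[c:2]2c1cc[cH:6][c:4]2-[c:7]1[c:1]([CH3:8])c(-c2nc3c(s2)CNCC3)cc[cH:5]1`, molecule A, whose bond C7-C4 joins a benzene ring at C7 to an indazole at C4. The indazole carries a methyl group on a ring nitrogen, and the benzene ring also carries a thiazole fused to a saturated ring that holds a secondary amine. Of the four atoms beside the axis of molecule A, C2 belongs to a fused ring, C6 bears a hydrogen, C1 bears a methyl group and C5 bears a hydrogen.

Next comes `Cc1c(C(=O)NCCOc2ccccc2)cn[c:10]2n1n[cH:13][c:12]2-[c:14]1[c:11]([CH3:16])ccc[cH:15]1`, molecule B, whose bond C14-C12 joins a benzene ring at C14 to the pyrazole ring of a fused pyrazolopyrimidine at C12. The pyrimidine ring carries a methyl group and an amide whose chain ends in a phenoxy group. Of the four atoms beside the axis of molecule B, C10 belongs to a fused ring, C13 bears a hydrogen, C11 bears a methyl group and C15 bears a hydrogen.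

Then we add `O[C@@H]1CCN(c2n[c:20]([CH3:22])[c:23](-[c:19]3[c:18]4cn[nH]c4cc(C(F)(F)F)[cH:21]3)[cH:24]n2)C1`, molecule C, whose bond C23-C19 joins a pyrimidine ring at C23 to an indazole at C19. The pyrimidine ring carries a hydroxypyrrolidine through its nitrogen, and the indazole carries a trifluoromethyl group. Of the four atoms beside the axis of molecule C, C18 belongs to a fused ring, C21 bears a hydrogen, C20 bears a methyl group and C24 bears a hydrogen.

Set side by side, the three axes offer one pattern: a ring fusion and a hydrogen on one ring, a methyl group and a hydrogen on the other. Each shows a biaryl-type turn through the plane.

Now we swing one ring past its partner and pair the atoms that meet, with both pairs passing at once. In the flat form of molecule A C1 lines up with C6, and C5 with C2. Where C1 of molecule A passes C6, H8···H6 closes to 1.89 Å at the top of the barrier. At the top of the barrier C11 of molecule B faces C13 and C15 faces C10. Where C11 of molecule B passes C13, H16···H13 closes to 2.10 Å at the top of the barrier. Going through the plane brings C20 of molecule C past C21 and C24 past C18. Where C20 of molecule C passes C21, the nearest approach is H22···H21 at 1.95 Å.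

We also track the angle between the rings from one end of the turn to the other. In the starting form the twist of one ring against the other of molecule A is about 65°, at the top of the barrier 2°, in the final form about 60°. In the starting form the twist about C14-C12 of molecule B is about 45°, at the top of the barrier 0°, in the final form about 45°. The twist about C23-C19 of molecule C reads 0° at the top of the barrier, against about 55° in the starting form and about 55° in the final form.

With the neighbours alike in kind, how do the three barriers rank?

The scale is gas-phase electronic energy, from the starting form. Turning each axis through the plane, we reach a saddle point 2.3 kcal/mol above the start for molecule B and a climb of 9.6 kcal/mol to the saddle point for molecule C. We then mark a saddle point 14.7 kcal/mol above the start for molecule A. One starting conformer of each molecule was followed. The end of molecule A lies at 0.4 kcal/mol against the start, which counts as level. The potential aims to copy ωB97M-V/def2-TZVPD. The end minus the start of molecule B is 0.0 kcal/mol, too little to call one the lower. Each molecule has a single computed saddle point here, and others may exist. The end of molecule C lies at 0.0 kcal/mol against the start, which counts as level. Ranked by rising barrier: molecule B, molecule C, molecule A. We write that order across the top of the board, with the three sets of neighbours beside it. These are different molecules, so a gap in barrier need not come from the axis alone.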